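`O=[S:4]1CCC1.C[C:1](=[O:9])[O:6][OH:8]`

Sulfur S4 is a member of a four-membered ring: it is bonded to two ring methylene carbons and carries one oxygen outside the ring. In the second molecule, C1 bears a methyl group, the carbonyl oxygen O9 and the oxygen O6. O6 is joined to O8, and O8 holds H8. The reaction as drawn is `O=[S:4]1CCC1.C[C:1](=[O:9])[O:6][OH:8]>>O=[S:4]1(=[O:8])CCC1.C[C:1]([OH:9])=[O:6]`. The step drawn here, read from left to right, is an oxidation of a sulfoxide to a sulfone by a peracid.

Reading the two sides against each other, O8 passes from the second molecule to sulfur: S4-O8 forms and O8-O6 breaks. H8 changes oxygen as well: H8-O9 forms and O8-H8 breaks. Around C1, the drawing shows O6-C1 rising to a double bond and C1-O9 dropping to a single bond. The four-membered ring is drawn intact on both sides, and S4 ends with two oxygens.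

The saddle point of this step and the minima on both sides were optimised at B3LYP-D3(BJ)/def2-SVP in the gas phase. Every other level here is a single point on those optimised structures. How high is the barrier at the level of the optimisation? What does each single point give for this saddle point? And how far does each of those values stand from the first? Barriers are counted from the separated molecules; unless something else is named they are given in electronic energy, in the gas phase, at B3LYP-D3(BJ)/def2-SVP. For the level of the optimisation, the calculation gives a barrier in electronic energy above the separated molecules at B3LYP-D3(BJ)/def2-SVP in the gas phase that comes to 6.3 kcal/mol. The first single point returns a barrier in electronic energy above the separated molecules at M06-2X/6-31G(d)//B3LYP-D3(BJ)/def2-SVP in the gas phase that comes to 20.8 kcal/mol. The second brings a barrier in electronic energy above the separated molecules at M06-2X/6-311+G(d,p)//B3LYP-D3(BJ)/def2-SVP in the gas phase that comes to 21.2 kcal/mol. The third yields a barrier in electronic energy above the separated molecules at ωB97X-D/def2-TZVP//B3LYP-D3(BJ)/def2-SVP in the gas phase that comes to 18.0 kcal/mol.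

Now the reaction energies, taken in the same order of levels. The step as drawn starts with a -50.5 kcal/mol reaction energy in electronic energy between the separate, relaxed molecules of the two sides at B3LYP-D3(BJ)/def2-SVP in the gas phase. The first single point has a -54.6 kcal/mol reaction energy in electronic energy between the separate, relaxed molecules of the two sides at M06-2X/6-31G(d)//B3LYP-D3(BJ)/def2-SVP in the gas phase. Next comes a -54.4 kcal/mol reaction energy in electronic energy between the separate, relaxed molecules of the two sides at M06-2X/6-311+G(d,p)//B3LYP-D3(BJ)/def2-SVP in the gas phase. The third single point has a -70.2 kcal/mol reaction energy in electronic energy between the separate, relaxed molecules of the two sides at ωB97X-D/def2-TZVP//B3LYP-D3(BJ)/def2-SVP in the gas phase.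

What separates each single-point barrier from the barrier at the level of the optimisation? In electronic energy in the gas phase, the change from B3LYP-D3(BJ)/def2-SVP to M06-2X/6-31G(d)//B3LYP-D3(BJ)/def2-SVP raises the barrier, counted from the separated molecules, by 14.5 kcal/mol. For the second single point, in electronic energy in the gas phase, the change from B3LYP-D3(BJ)/def2-SVP to M06-2X/6-311+G(d,p)//B3LYP-D3(BJ)/def2-SVP raises the barrier, counted from the separated molecules, by 14.9 kcal/mol. For the third, in electronic energy in the gas phase, the change from B3LYP-D3(BJ)/def2-SVP to ωB97X-D/def2-TZVP//B3LYP-D3(BJ)/def2-SVP raises the barrier, counted from the separated molecules, by 11.7 kcal/mol.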